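`CO[c:2]1[cH:9][cH:7]o[cH:4]1.c1csc([CH:3]=[O:1])c1`

Student: If I quote a barrier for this cycloaddition, how far does the number depend on the level at which it is taken?

Tutor: Begin with the ring in which the bonds change. At the saddle point the reacting atoms O1, C3, C7, C9, C2 and C4 form a ring of six atoms, and its shape is endo. The furan `CO[c:2]1[cH:9][cH:7]o[cH:4]1` brings C7, C9, C2 and C4, with the methoxy group on C2; the aldehyde `[O:1]=[CH:3]c1cccs1` brings C3, which bears the thiophene ring, and O1. Written out with labels, the step is `CO[c:2]1[cH:9][cH:7]o[cH:4]1.c1csc([CH:3]=[O:1])c1>>CO[C:2]1=[CH:9][C@@H:7]2O[C@H:4]1[O:1][C@@H:3]2c1cccs1`. Two bonds form: C7-C3 is a new bond, and C4-O1 is a new bond. Inside the furan, C7-C9 drops to a single bond, C2-C4 drops to a single bond, and C9-C2 rises to a double bond. The carbonyl bond C3-O1 drops to a single bond. The outcome is the bicyclic `COC1=C[C@@H]2O[C@H]1O[C@@H]2c1cccs1`.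

The saddle point and the minima on both sides were optimised at B3LYP-D3(BJ)/def2-SVP in the gas phase; each further level is a single point on those structures. What does each level give for the barrier? What does each give for the reaction energy? Which way does each one shift the barrier?

A convention is needed here: energies are given in electronic energy at B3LYP-D3(BJ)/def2-SVP in the gas phase, unless something else is named, and a barrier is counted from the separated molecules.

Now the barriers: with the saddle point and the minima on both sides kept as optimised at B3LYP-D3(BJ)/def2-SVP, the barrier in electronic energy above the separated molecules in the gas phase comes to 25.7 kcal/mol at B3LYP-D3(BJ)/def2-SVP, 32.7 kcal/mol at B3LYP/6-31G(d), 29.4 kcal/mol at B3LYP-D3(BJ)/def2-TZVP, 24.0 kcal/mol at PBE0-D3(BJ)/def2-TZVP, 26.4 kcal/mol at ωB97M-V/def2-TZVP and 29.5 kcal/mol at ωB97X-D/def2-TZVP.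

The reaction energies come next, starting with a reaction energy in electronic energy between the separate, relaxed molecules of the two sides at B3LYP-D3(BJ)/def2-SVP in the gas phase that comes to 4.5 kcal/mol. The next level has a reaction energy in electronic energy between the separate, relaxed molecules of the two sides at B3LYP/6-31G(d)//B3LYP-D3(BJ)/def2-SVP in the gas phase that comes to 11.3 kcal/mol. Then comes a reaction energy in electronic energy between the separate, relaxed molecules of the two sides at B3LYP-D3(BJ)/def2-TZVP//B3LYP-D3(BJ)/def2-SVP in the gas phase that comes to 8.9 kcal/mol. After that stands a reaction energy in electronic energy between the separate, relaxed molecules of the two sides at PBE0-D3(BJ)/def2-TZVP//B3LYP-D3(BJ)/def2-SVP in the gas phase that comes to -0.9 kcal/mol. The calculation finds a reaction energy in electronic energy between the separate, relaxed molecules of the two sides at ωB97M-V/def2-TZVP//B3LYP-D3(BJ)/def2-SVP in the gas phase that comes to -1.0 kcal/mol. The remaining level yields a reaction energy in electronic energy between the separate, relaxed molecules of the two sides at ωB97X-D/def2-TZVP//B3LYP-D3(BJ)/def2-SVP in the gas phase that comes to 3.7 kcal/mol.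

Finally the shifts of the barrier, in the same order of levels. Set against B3LYP-D3(BJ)/def2-SVP, B3LYP/6-31G(d)//B3LYP-D3(BJ)/def2-SVP raises the barrier, counted from the separated molecules, by 6.9 kcal/mol, both in electronic energy in the gas phase. Set against B3LYP-D3(BJ)/def2-SVP, B3LYP-D3(BJ)/def2-TZVP//B3LYP-D3(BJ)/def2-SVP raises the barrier, counted from the separated molecules, by 3.7 kcal/mol, both in electronic energy in the gas phase. Set against B3LYP-D3(BJ)/def2-SVP, PBE0-D3(BJ)/def2-TZVP//B3LYP-D3(BJ)/def2-SVP lowers the barrier, counted from the separated molecules, by 1.7 kcal/mol, both in electronic energy in the gas phase. Set against B3LYP-D3(BJ)/def2-SVP, ωB97M-V/def2-TZVP//B3LYP-D3(BJ)/def2-SVP moves the barrier, counted from the separated molecules, by 0.7 kcal/mol, which counts as about the same, both in electronic energy in the gas phase. Set against B3LYP-D3(BJ)/def2-SVP, ωB97X-D/def2-TZVP//B3LYP-D3(BJ)/def2-SVP raises the barrier, counted from the separated molecules, by 3.8 kcal/mol, both in electronic energy in the gas phase.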